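`Cl[c:1]1o[cH:2][cH:7][cH:8]1.O=C[C:4](F)=[CH2:3]`

The bonds to be made are C1-C4 and C2-C3, and the labelled reaction carries them: `Cl[c:1]1o[cH:2][cH:7][cH:8]1.O=C[C:4](F)=[CH2:3]>>O=C[C@@:4]1(F)[C@@:1]2(Cl)O[C@H:2]([CH:7]=[CH:8]2)[CH2:3]1`. As drawn, from left to right, this step is a Diels-Alder reaction. The diene is `Cl[c:1]1[cH:8][cH:7][cH:2]o1`, a furan ring with a chlorine atom on C1. The ring oxygen links C1 and C2, so these two carbons are the ends of the diene, while C7 and C8 are its inner carbons. C2, C7 and C8 each bear one hydrogen. The dienophile is `[CH2:3]=[C:4](F)C=O`, a propenal with fluorine on its central carbon: the double bond C4-C3 joins a methylene end, C3, to C4, which carries the fluorine and the formyl group. C1 pairs with C4 and C2 pairs with C3, so the chlorine-bearing end of the diene meets the carbon with fluorine and formyl, and the hydrogen-bearing end meets the methylene end. No drawn bond breaks outright. C1-C8 drops to a single bond, and so does C7-C2. C8-C7 rises to a double bond. C4-C3 drops to a single bond. At the saddle point the reacting atoms form a ring of six atoms, and the transition state is exo, with the formyl C=O s-cis to the double bond C4-C3. The product holds a new six-membered carbocycle of C1, C4, C3, C2, C7 and C8, with the ring oxygen as a bridge between C1 and C2. C1 now bears chlorine, the oxygen, C8 and C4; C4 bears fluorine, the formyl group, C1 and C3; C2 bears hydrogen, the oxygen, C7 and C3. C1, C2 and C4 are stereocentres in the drawn product. Barriers from the separated molecules, in electronic energy, in the gas phase, on geometries optimised at B3LYP-D3(BJ)/def2-SVP. From B3LYP-D3(BJ)/def2-SVP to B3LYP-D3(BJ)/def2-TZVP this step's barrier goes from 13.1 kcal/mol to 16.8 kcal/mol: by +3.7 kcal/mol. Eight of ten of the 3,831 steps of its class computed alike show a move between +3.3 kcal/mol and +5.1 kcal/mol, with a median of +4.1 kcal/mol: this step lies inside that span. Add the class's median to a barrier at B3LYP-D3(BJ)/def2-SVP: in eight of ten or more of these steps the sum lay within 1.0 kcal/mol of the barrier at B3LYP-D3(BJ)/def2-TZVP; on a next step of the class allow for as much. This step's own sum, 17.2 kcal/mol, misses its barrier at B3LYP-D3(BJ)/def2-TZVP by 0.4 kcal/mol: within the allowance.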